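I start where any synthetic chemist starts, with the two partners as drawn and every bond still as it is in the bottle. The reaction as drawn is `Fc1ccc([N:2]=[N+:1]=[N-:7])cc1.COC(=O)C[C:3]#[CH:4]>>COC(=O)C[c:3]1[n:2](-c2ccc(F)cc2)[n:1][n:7][cH:4]1`. As drawn, from left to right, this step is a 1,3-dipolar cycloaddition of an azide to an alkyne.

Take the azide. A benzene ring carries fluorine at one end and the azide group para to it. The chain runs N2, N1, N7: N2 sits on the ring, N1 in the middle has the formal plus charge, and N7 at the outer end has the formal minus charge. The other partner is a small ester. A methyl ester group is joined through a methylene to C3, C3 is triple-bonded to C4, and C4 carries the terminal hydrogen.

Now read across the arrow. Two bonds form, N2-C3 and N7-C4. The product has a new five-membered ring. Going round that ring one meets N2, N1, N7, C4 and C3 in turn. The fluorophenyl group stays on N2, the ester chain stays on C3, and C4 keeps its hydrogen. N2 and C3, each with its substituent, end up as neighbours.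

What a chemist planning this step wants to see is what it costs in energy and where on the path the top lies. To read the numbers, bond orders are Wiberg bond orders in the IAO basis and charges are IAO charges. For the energies, here the level is B3LYP-D3(BJ)/def2-SVP in the gas phase, energies are told in electronic energy and a barrier is measured from the complex of the two partners, save where something else is named.

The atoms to watch are N2 and C3 on one side and N7 and C4 on the other. In the calculation, 1% into the stretch of the path in which the bonds change, the electronic energy at B3LYP-D3(BJ)/def2-SVP in the gas phase stands at 12.7 kcal/mol above the complex of the two partners; N2-C3 is 2.53 Å long (bond order 0.06), N7-C4 is 2.46 Å long (0.07).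

Where does the transition state lie? The transition state lies at 29% of the stretch of the path in which the bonds change.

How high is the pass at that point? The climb comes out as a barrier of 20.3 kcal/mol above the complex of the two partners, in electronic energy at B3LYP-D3(BJ)/def2-SVP in the gas phase. Beside it stands a barrier of 25.2 kcal/mol above the complex of the two partners, in electronic energy at ωB97M-V/def2-TZVP//B3LYP-D3(BJ)/def2-SVP in the gas phase.

How far have the two forming bonds come at the transition state? At the transition state the two forming bonds stand, on average, at 23% of their change in bond order; under 40% counts as early and over 60% as late, so it is early; the per cent of the stretch measures something else, the place on the way. The path has a single stage.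

The next place to look at N2-C3 and N7-C4 lies on the far side of the transition state. 73% into the stretch of the path in which the bonds change, the electronic energy at B3LYP-D3(BJ)/def2-SVP in the gas phase stands at 18.2 kcal/mol below the complex of the two partners; N2-C3 is 1.81 Å long (bond order 0.82), N7-C4 is 1.52 Å long (1.07). At 73% of that stretch the path is not yet at its end: the energy there lies 46.2 kcal/mol above the minimum at the product end of the path. The calculation gives a -64.4 kcal/mol reaction energy between the minima at the two ends of the path, in electronic energy at B3LYP-D3(BJ)/def2-SVP in the gas phase.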